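For the reaction `[C@@H]1(C(N2CC[N:1](C(C)C)CCCC2)=O)Oc2ccccc2OC1.[CH3:5][Br:8]>>CC(C)[N@@+:1]1([CH3:5])CCCCN(C(=O)[C@H]2COc3ccccc3O2)CC1.[Br-:8]` the forecaster pictured N1 attacking C5 from the back and expelling bromide. The step is an SN2 attack on an alkyl halide by a tertiary amine. Two bonds change: N1-C5 forms and C5-Br8 breaks. In the substrate N1 carries an isopropyl group and two ring methylene groups, and the same ring also holds an amide nitrogen.

The forecaster reasoned that the step would separate charge and that the transition state would get no outside stabilisation. The attraction between the two partners should also be lost as they reorganised, and that should add to the barrier. The forecaster thought that the alkyl groups on N1 would make it a good donor, and it reasoned that this should lower the barrier. The forecaster concluded that the cost of separating charge would still outweigh the help from the donor. The forecaster judged that the transition state should lie late, with C5-Br8 stretched well beyond its length in the bromomethane. The branched isopropyl group was expected to hinder the approach to C5, and this should keep N1-C5 clearly longer than its length in the product.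

The source of both geometries and energies is OrbMol v2, which is a neural network potential. Counting starts at the complex of the two partners, in gas-phase electronic energy, unless noted. For the step as drawn, the calculation arrives at a barrier that comes to 26.7 kcal/mol. The blind forecast of 18.0 kcal/mol for the barrier lies 8.7 kcal/mol under the calculated value. One initial conformer stands behind the barrier.

Next comes the saddle point itself. The three reacting atoms are N1, C5 and Br8, and the optimised structure has N1-C5-Br8 at 179° at the saddle. Bond orders (Wiberg) and charges come from GFN2-xTB. The two changing bonds show a bond order of 0.39 for N1-C5 in the transition structure and a bond order of 0.55 for C5-Br8. The substrate has given up charge at the saddle point, and the bromomethane has taken up charge at the transition state.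

Now the distances. The breaking bond appears with a C5-Br8 separation of 1.94 Å at the start of the path, next to C5-Br8 at 2.48 Å in the transition state. The forecast of 2.50 Å for C5-Br8 is 0.02 Å longer than the calculated value. For the forming bond the computed structures give N1-C5 measuring 1.51 Å at the product end of the path and N1-C5 at 1.95 Å at the transition state. The forecast of 2.10 Å for N1-C5 is 0.15 Å longer than the calculated value. The potential was built to copy ωB97M-V/def2-TZVPD.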